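`CO/[CH:7]=[CH:8]/[CH:2]=[CH2:9].O=C1C[C:6](=[CH2:5])C(=O)O1`

A methoxy group sits on C7, one end of the diene `CO/[CH:7]=[CH:8]/[CH:2]=[CH2:9]`, a methoxybutadiene whose four-carbon chain runs C7, C8, C2, C9. C7 carries one hydrogen beside that oxygen, and the far end, C9, is a plain methylene end. The partner is itaconic anhydride, `O=C1C[C:6](=[CH2:5])C(=O)O1`: a five-membered ring of four carbons and one oxygen, in which two carbonyl groups are joined through that oxygen. Its reacting double bond, C6-C5, stands outside the ring. C5 is a methylene end, and C6 is a ring atom with a carbonyl carbon on one side and the ring's methylene group on the other. When the two molecules meet, two bonds form: C9-C6 joins the plain end of the diene to the ring carbon, and C7-C5 joins the methoxy-bearing end to the methylene end. C6-C5 drops to a single bond, C8-C7 drops to a single bond, C9-C2 drops to a single bond, and C2-C8 rises to a double bond. The product `CO[C@@H:7]1[CH:8]=[CH:2][CH2:9][C@@:6]2(CC(=O)OC2=O)[CH2:5]1` has a new six-membered carbon ring. In it, C7 holds the methoxy group, and C6 belongs to both the new ring and the anhydride ring.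

We have computed 32 reactions of this reaction's class ourselves and counted them into a card (the numbers of one class's reactions, counted together); as drawn, each of them is a Diels-Alder reaction; all of them pair itaconic anhydride with a 1-substituted or 2-substituted open-chain diene, or a monosubstituted or 1,1-disubstituted alkene with a 2-substituted one; for each the path counted is the one that puts the dienophile's carbonyl group on its double bond endo (under the diene, towards its two inner carbons) and places the carbon that bears it 1,3 to the diene's substituted carbon on the new ring. The setting: electronic energy, ωB97M-V/def2-TZVP//B3LYP-D3(BJ)/def2-SVP, the gas phase; a barrier is measured from the separated molecules. The card's median barrier is 17.0 kcal/mol, and eight of ten of its barriers lie between 14.7 kcal/mol and 19.2 kcal/mol. The card checks itself: one member is left out and estimated by the median of the rest, and so each in turn; the mean miss is 1.8 kcal/mol, and for 59% of the members the estimate comes within two kcal/mol. Made without this reaction, the estimate is 16.7 kcal/mol. The barrier that the calculation finds for this reaction is 17.9 kcal/mol. That lies inside the span of the card's middle eight tenths. By 1.2 kcal/mol the estimate is too low: a miss smaller than the card's mean error, 1.8 kcal/mol. For the two forming bonds the card keeps two counts: one of the shorter and one of the longer in each reaction; at the saddle point, the card has the shorter forming bond (C7-C5 here) between 2.03 Å and 2.13 Å in eight of ten reactions and estimates 2.09 Å; calculated: 2.11 Å; the card has the longer forming bond (C9-C6 here) between 2.41 Å and 2.57 Å in eight of ten reactions and estimates 2.48 Å; calculated: 2.31 Å.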